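`COc1ccc([C:7](=[CH2:5])[CH2:1][S@:9](C)=[O:3])cc1`

One bond has to be made, C5-O3, and one has to be broken, C1-S9, in `COc1ccc([C:7](=[CH2:5])[CH2:1][S@:9](C)=[O:3])cc1>>COc1ccc([C:7]([CH2:5][O:3][S:9]C)=[CH2:1])cc1`. As drawn, from left to right, this step is a [2,3]-sigmatropic rearrangement of an allylic sulfoxide or selenoxide (the Mislow-Evans type). The starting material is a sulfoxide. Its sulfur, S9, is a stereocentre as drawn and carries three groups: the oxygen O3 through a double bond, a methyl group, and the methylene carbon C1. C1 is joined to C7, and C7 bears a benzene ring with a methoxy group para to C7, along with a double bond to the methylene end C5. Each of the carbon ends, C1 and C5, carries two hydrogens, and the aryl ring stands on the middle carbon, C7. The product is a sulfenate ester, with a chain running from C5 through O3 to S9, and the drawing marks no stereocentre at S9. C5-C7 drops to a single bond, and C7-C1 rises to a double bond, which makes C1 the methylene end of the product. S9-O3 drops to a single bond. At the saddle point the reacting atoms form a ring of five atoms. One level serves throughout, B3LYP-D3(BJ)/def2-SVP, and the energies are electronic; the structures are the gas-phase ones throughout, and a solvent model is laid on them in single-point calculations; a barrier is counted from the reactant at its lowest located minimum. This step's barrier is 12.6 kcal/mol in the gas phase and 16.1 kcal/mol in a conductor-like polarizable continuum model of acetonitrile: a change of +3.5 kcal/mol. Looking at all 157 counted steps of this class, a median shift of +2.8 kcal/mol is found, and a span of +1.9 kcal/mol to +3.4 kcal/mol for eight of ten; this step, itself counted, lies above that span. If a further step of this class is in question, add 2.8 kcal/mol to the value in the gas phase, and the result estimates that step's barrier in the conductor-like model of acetonitrile; the margin on that is 0.9 kcal/mol, the farthest that the span runs from its median; the margin is as wide as the shift scatters in the class and says nothing of a model's accuracy. For the step at hand, 12.6 kcal/mol plus 2.8 kcal/mol gives 15.4 kcal/mol, and the calculation in the conductor-like model of acetonitrile has 16.1 kcal/mol; the two lie 0.7 kcal/mol apart, inside the margin; the barrier in the gas phase, left as it is, lies 3.5 kcal/mol from the value computed in the conductor-like model of acetonitrile; the margin goes by the span's longer side, so a step past the end that lies nearer the median may still be inside it. This step's gas-phase barrier is better taken from ωB97M-V/def2-TZVP, which on the same geometries gives 25.5 kcal/mol.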